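Here is my step: `c1csc([C:1]#[N+:2][O-:7])c1.C/[CH:6]=[CH:8]\C(F)(F)F>>C[C@@H:6]1[C:1](c2cccs2)=[N:2][O:7][C@@H:8]1C(F)(F)F`. Two bonds have to be made, C1-C6 and O7-C8, and the drawing shows none that breaks outright. C6-C8 drops to a single bond. C1-N2 is drawn triple in the reactant and double in the product. I trace the atoms. C1 in `[O-:7][N+:2]#[C:1]c1cccs1` carries the thiophene ring, and O7 is the oxygen at the other end of that chain. In `C/[CH:6]=[CH:8]\C(F)(F)F`, C6 bears the methyl group and C8 bears the trifluoromethyl group. C1, N2, O7, C8 and C6 end up in a ring of five atoms. I name the step now.

The step drawn here, read from left to right, is a 1,3-dipolar cycloaddition of a nitrile oxide to an alkene.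

Now my questions. Which number do I call the barrier? Does it stay put when I change the kind of energy? Does it stay put when I change the starting point? I fix my convention before I touch any energy. What follows is electronic energy at ωB97M-V/def2-TZVP on geometries from B3LYP-D3(BJ)/def2-SVP in the gas phase, with each barrier counted from the separated molecules, wherever nothing else is named.

I start from the bare saddle point. The calculation puts this step at a barrier that comes to 13.4 kcal/mol above the separated molecules, in electronic energy at ωB97M-V/def2-TZVP//B3LYP-D3(BJ)/def2-SVP in the gas phase.

I go through the kinds of energy one at a time. I land on a barrier that comes to 14.3 kcal/mol above the separated molecules, in electronic energy with zero-point energy at ωB97M-V/def2-TZVP//B3LYP-D3(BJ)/def2-SVP in the gas phase.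

Then enthalpy. The enthalpy of activation is the difference in enthalpy between the transition state and the reactants. I write down a barrier that comes to 13.8 kcal/mol above the separated molecules, in enthalpy at ωB97M-V/def2-TZVP//B3LYP-D3(BJ)/def2-SVP in the gas phase.

Now free energy, with every mode treated as harmonic. I note a barrier that comes to 27.3 kcal/mol above the separated molecules, in free energy (harmonic, 1 atm) at ωB97M-V/def2-TZVP//B3LYP-D3(BJ)/def2-SVP in the gas phase.

I change the treatment of the low modes. The step now stands at a barrier that comes to 28.3 kcal/mol above the separated molecules, in free energy (low modes after Grimme, 1 atm) at ωB97M-V/def2-TZVP//B3LYP-D3(BJ)/def2-SVP in the gas phase.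

The standard state is my final switch, and I make it for both treatments. The harmonic one comes to a barrier that comes to 25.4 kcal/mol above the separated molecules, in free energy (harmonic, 1 M) at ωB97M-V/def2-TZVP//B3LYP-D3(BJ)/def2-SVP in the gas phase. The other one comes to a barrier that comes to 26.4 kcal/mol above the separated molecules, in free energy (low modes after Grimme, 1 M) at ωB97M-V/def2-TZVP//B3LYP-D3(BJ)/def2-SVP in the gas phase.

That settles the kinds. What about the starting point? The count can also begin at the complex of the two partners. In the computed energies I find a barrier that comes to 18.1 kcal/mol above the complex of the two partners, in electronic energy at ωB97M-V/def2-TZVP//B3LYP-D3(BJ)/def2-SVP in the gas phase. The same zero serves for free energy, where I find a barrier that comes to 21.5 kcal/mol above the complex of the two partners, in free energy (harmonic, 1 M) at ωB97M-V/def2-TZVP//B3LYP-D3(BJ)/def2-SVP in the gas phase.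

How far apart do the two zeros lie? I take that question to the level of the geometries. Counted from the complex of the two partners the barrier in electronic energy at B3LYP-D3(BJ)/def2-SVP in the gas phase is 7.4 kcal/mol higher than counted from the separated molecules. The depth of the complex is no sharp number here: in a double-zeta basis close partners borrow each other's basis functions, and that lowers both the complex and the transition state by a few kcal/mol against the separated molecules.

Where does the step lead? I look at the far end of the path.

The step has a reaction energy of -34.6 kcal/mol between the minima at the two ends of the path, in electronic energy at B3LYP-D3(BJ)/def2-SVP in the gas phase.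

The path shows a reaction energy of -44.4 kcal/mol between the minima at the two ends of the path, in electronic energy at ωB97M-V/def2-TZVP//B3LYP-D3(BJ)/def2-SVP in the gas phase.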